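Start with what sits on the reacting atoms. In `Br[C:6]#[N+:2][O-:8]` the carbon C6 carries a bromine and is tied to N2, which bears the formal positive charge, and O8 at the end bears the negative one. In `COC(=O)[C:9](F)=[CH2:1]` C1 is a plain methylene end, while C9 carries both a fluorine and the methyl ester group. To reach `COC(=O)[C@:9]1(F)[O:8][N:2]=[C:6](Br)[CH2:1]1`, C6-C1 forms and O8-C9 forms, so a ring closes. As drawn, C6-N2 goes from triple to double, and C1-C9 drops to a single bond. The reacting atoms at the saddle point make a ring of five atoms, and the ester carbonyl group is s-cis to the reacting C1-C9 double bond.

What would one say about the energies with no computer at hand? The forecaster reasoned that both new bonds close in a single step over a single saddle point. It reasoned that the ester group should speed the attack at C1. The forecaster thought that bromine would make C6 somewhat more electrophilic. The forecaster judged that a bare electronic barrier should come out below a free-energy one. For the reaction energy, the forecaster argued that a pi bond and one part of a triple bond would be traded for two strong sigma bonds, and it expected a strong release of energy.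

Now the energies need a convention: what follows is electronic energy at ωB97M-V/def2-TZVP on geometries from B3LYP-D3(BJ)/def2-SVP in the gas phase wherever nothing else is named, with each barrier counted from the separated molecules. For this saddle point the calculation finds a barrier in electronic energy above the separated molecules at ωB97M-V/def2-TZVP//B3LYP-D3(BJ)/def2-SVP in the gas phase that comes to 8.9 kcal/mol. On the height of the climb, the blind forecast of 12.5 kcal/mol for the barrier in electronic energy above the separated molecules at ωB97M-V/def2-TZVP//B3LYP-D3(BJ)/def2-SVP in the gas phase was 3.6 kcal/mol too high. The blind forecast of -42.0 kcal/mol for the reaction energy in electronic energy between the separate, relaxed molecules of the two sides at ωB97M-V/def2-TZVP//B3LYP-D3(BJ)/def2-SVP in the gas phase was 20.0 kcal/mol too high.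

That barrier is one of several correct numbers for the same saddle point. Take the kind of energy step by step. With vibrations at rest included, going from electronic energy to electronic energy with zero-point energy at B3LYP-D3(BJ)/def2-SVP in the gas phase moves the barrier, counted from the separated molecules, by 0.5 kcal/mol, which counts as about the same. Next, going from electronic energy to enthalpy at B3LYP-D3(BJ)/def2-SVP in the gas phase moves the barrier, counted from the separated molecules, by 0.1 kcal/mol, which counts as about the same. The free energy is a different matter: going from electronic energy to free energy (harmonic, 1 atm) at B3LYP-D3(BJ)/def2-SVP in the gas phase raises the barrier, counted from the separated molecules, by 12.4 kcal/mol. With the other handling of the soft vibrations, going from electronic energy to free energy (low modes after Grimme, 1 atm) at B3LYP-D3(BJ)/def2-SVP in the gas phase raises the barrier, counted from the separated molecules, by 12.6 kcal/mol.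

The standard state of a free energy for dissolved species fixes every species at a concentration of one mole per litre, where the gas convention fixes a pressure of one atmosphere. On that footing the optimised structures yield a barrier in free energy (low modes after Grimme, 1 M) above the separated molecules at ωB97M-V/def2-TZVP//B3LYP-D3(BJ)/def2-SVP in the gas phase that comes to 19.6 kcal/mol.

The other thing one can vary is the method, with the geometries kept as they are: the barrier in electronic energy above the separated molecules in the gas phase, always with the saddle point and the minima on both sides as optimised at B3LYP-D3(BJ)/def2-SVP, comes to 3.7 kcal/mol at B3LYP-D3(BJ)/def2-SVP, 6.0 kcal/mol at B3LYP-D3(BJ)/def2-TZVP, 6.1 kcal/mol at PBE0-D3(BJ)/def2-TZVP, 10.8 kcal/mol at ωB97X-D/def2-TZVP and 8.9 kcal/mol at ωB97M-V/def2-TZVP. Against the geometry's own method, going from B3LYP-D3(BJ)/def2-SVP to B3LYP-D3(BJ)/def2-TZVP//B3LYP-D3(BJ)/def2-SVP, in electronic energy in the gas phase, raises the barrier, counted from the separated molecules, by 2.2 kcal/mol. Likewise, going from B3LYP-D3(BJ)/def2-SVP to PBE0-D3(BJ)/def2-TZVP//B3LYP-D3(BJ)/def2-SVP, in electronic energy in the gas phase, raises the barrier, counted from the separated molecules, by 2.4 kcal/mol. Finally, going from B3LYP-D3(BJ)/def2-SVP to ωB97X-D/def2-TZVP//B3LYP-D3(BJ)/def2-SVP, in electronic energy in the gas phase, raises the barrier, counted from the separated molecules, by 7.1 kcal/mol.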